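Which number is the barrier for this step, when so many different ones get quoted?

Let us begin with the drawing, and take it slowly: `CC(C)[C:7]#[N+:4][O-:9].C1CC1[C:5]#[CH:6]>>CC(C)[c:7]1[n:4][o:9][c:5](C2CC2)[cH:6]1`. C7 carries an isopropyl group and is triple-bonded to N4, which is bonded to O9. On the other molecule, C5 carries a cyclopropyl ring, and C6 is the end of the alkyne, with its hydrogen. Two bonds form: C7-C6 and O9-C5. The drawn product holds a ring of five atoms.

The step drawn here, read from left to right, is a 1,3-dipolar cycloaddition of a nitrile oxide to an alkyne.

From these structures alone, one would expect substituents that are electronically mild. The forecaster reasoned that the isopropyl group on C7 would nudge the barrier slightly upward. The forecaster concluded that the cyclopropyl group on C5 would have little effect on the barrier. It reasoned that an unactivated alkyne should react less readily than a strained or electron-poor partner. The forecaster argued that two pi bonds would be traded for two sigma bonds, and it expected the new ring to add stabilization of its own. So the reaction energy should be negative.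

Now for the numbers, all of which belong to one and the same saddle point. The setting, unless another is named: electronic energy, ωB97M-V/def2-TZVP//B3LYP-D3(BJ)/def2-SVP, the gas phase, with a barrier measured from the separated molecules. The climb to that saddle point comes to a barrier of 14.5 kcal/mol at ωB97M-V/def2-TZVP//B3LYP-D3(BJ)/def2-SVP in the gas phase, in electronic energy, above the separated molecules. The blind forecast of 13.0 kcal/mol for the barrier in electronic energy above the separated molecules at ωB97M-V/def2-TZVP//B3LYP-D3(BJ)/def2-SVP in the gas phase came out 1.5 kcal/mol too low, which counts as a hit.

Now walk from one kind of energy to the next. The first stop is a barrier of 14.9 kcal/mol at ωB97M-V/def2-TZVP//B3LYP-D3(BJ)/def2-SVP in the gas phase, in electronic energy with zero-point energy, above the separated molecules. The next stop is a barrier of 14.7 kcal/mol at ωB97M-V/def2-TZVP//B3LYP-D3(BJ)/def2-SVP in the gas phase, in enthalpy, above the separated molecules.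

The free energy of activation is the Gibbs free energy of the saddle point minus that of the starting molecules.

For this step the calculation places it at a barrier of 26.5 kcal/mol at ωB97M-V/def2-TZVP//B3LYP-D3(BJ)/def2-SVP in the gas phase, in free energy (harmonic, 1 atm), above the separated molecules. A separate treatment of the low modes leads to a barrier of 27.6 kcal/mol at ωB97M-V/def2-TZVP//B3LYP-D3(BJ)/def2-SVP in the gas phase, in free energy (low modes after Grimme, 1 atm), above the separated molecules. The standard state is the last choice on this road, and the harmonic treatment there gives a barrier of 24.6 kcal/mol at ωB97M-V/def2-TZVP//B3LYP-D3(BJ)/def2-SVP in the gas phase, in free energy (harmonic, 1 M), above the separated molecules. The low-mode treatment on that same standard state gives a barrier of 25.7 kcal/mol at ωB97M-V/def2-TZVP//B3LYP-D3(BJ)/def2-SVP in the gas phase, in free energy (low modes after Grimme, 1 M), above the separated molecules.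

Next, hold the structures still and change only the method. Keeping the structures of the saddle point and of the minima on both sides as B3LYP-D3(BJ)/def2-SVP gave them, the barrier in electronic energy above the separated molecules in the gas phase is 10.1 kcal/mol at B3LYP-D3(BJ)/def2-SVP, 13.9 kcal/mol at B3LYP/6-31G(d), 14.0 kcal/mol at ωB97X-D/def2-SVP, 16.4 kcal/mol at ωB97X-D/def2-TZVP and 14.5 kcal/mol at ωB97M-V/def2-TZVP. It helps to take the comparisons with the geometry's own method one at a time. In the first comparison, set against B3LYP-D3(BJ)/def2-SVP, B3LYP/6-31G(d)//B3LYP-D3(BJ)/def2-SVP raises the barrier, counted from the separated molecules, by 3.8 kcal/mol; both barriers are in electronic energy in the gas phase. In the second, set against B3LYP-D3(BJ)/def2-SVP, ωB97X-D/def2-SVP//B3LYP-D3(BJ)/def2-SVP raises the barrier, counted from the separated molecules, by 3.9 kcal/mol; both barriers are in electronic energy in the gas phase. And in the third, set against B3LYP-D3(BJ)/def2-SVP, ωB97X-D/def2-TZVP//B3LYP-D3(BJ)/def2-SVP raises the barrier, counted from the separated molecules, by 6.3 kcal/mol; both barriers are in electronic energy in the gas phase.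

Last comes a continuum around the molecules, with two models for each of two solvents. Going from the gas phase to a conductor-like polarizable continuum model of acetonitrile at B3LYP-D3(BJ)/def2-SVP, in electronic energy, raises the barrier, counted from the separated molecules, by 1.7 kcal/mol. With the other model of that solvent, going from the gas phase to the SMD (solvation model based on density) continuum model of acetonitrile at B3LYP-D3(BJ)/def2-SVP, in electronic energy, raises the barrier, counted from the separated molecules, by 1.7 kcal/mol. Turning to the second solvent, going from the gas phase to a conductor-like polarizable continuum model of toluene at B3LYP-D3(BJ)/def2-SVP, in electronic energy, moves the barrier, counted from the separated molecules, by 1.0 kcal/mol: the two values count as about the same. And with its other model, going from the gas phase to the SMD (solvation model based on density) continuum model of toluene at B3LYP-D3(BJ)/def2-SVP, in electronic energy, raises the barrier, counted from the separated molecules, by 1.6 kcal/mol.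

Where does the step lead? The path ends with a reaction energy of -78.5 kcal/mol at ωB97M-V/def2-TZVP//B3LYP-D3(BJ)/def2-SVP in the gas phase, in electronic energy, between the minima at the two ends of the path. The geometry's own method gives a reaction energy of -74.4 kcal/mol at B3LYP-D3(BJ)/def2-SVP in the gas phase, in electronic energy, between the minima at the two ends of the path. The two sides show a reaction energy of -86.0 kcal/mol at ωB97M-V/def2-TZVP//B3LYP-D3(BJ)/def2-SVP in the gas phase, in electronic energy, between the separate, relaxed molecules of the two sides. The blind forecast of -72.0 kcal/mol for the reaction energy in electronic energy between the separate, relaxed molecules of the two sides at ωB97M-V/def2-TZVP//B3LYP-D3(BJ)/def2-SVP in the gas phase came out 14.0 kcal/mol too high.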